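`C[C@H:5](c1ccoc1)[OH:7].CC/[CH:9]=[N:6]/C>>C[C:5](c1ccoc1)=[O:7].CC[CH2:9][NH:6]C`

`COC[C@H:5](C)[OH:7].CC/[CH:9]=[N:6]/C>>COC[C:5](C)=[O:7].CC[CH2:9][NH:6]C`

As drawn, from left to right, either reaction is an uncatalysed transfer of two hydrogens from an alcohol to an imine.

Common to the 3-furyl member and the methoxymethyl member is the imine partner, which carries an ethyl group and one hydrogen on C9 and a methyl group on N6. The partner that gives up the two hydrogens is in each member a secondary alcohol: C5 bears H5, a methyl group and the oxygen O7, and O7 bears H7. In both reactions H5-C5 and O7-H7 break, while H5-C9 and H7-N6 form. C5-O7 rises to a double bond, and C9-N6 drops to a single bond. The two reactions differ in one group, the remaining substituent on C5. In the 3-furyl member this is a five-membered ring containing one oxygen atom, joined to C5 through a ring carbon that is not adjacent to that oxygen. In the methoxymethyl member it is a methylene carbon bonded to C5 and carrying a methoxy group. Either group thus stands directly on a reacting atom, the carbon that loses H5. The alcohol gives a methyl ketone with C5 as its carbonyl carbon, and the imine gives a secondary amine in which N6 bears the former H7, the methyl group and a propyl chain.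

The kind of energy and the level stay the same throughout: electronic energy, at B3LYP-D3(BJ)/def2-SVP; no structure is optimised anew in the solvent model: the geometries are the gas-phase ones; a gap is called only where it is larger than 1.0 kcal/mol; the zero of both barriers is the separated molecules. The barriers in the gas phase are 17.6 kcal/mol for the 3-furyl member and 20.6 kcal/mol for the methoxymethyl member; the gap is 3.0 kcal/mol, and the lower barrier is the 3-furyl member's. In a conductor-like polarizable continuum model of acetonitrile, the 3-furyl member has a barrier of 18.5 kcal/mol and the methoxymethyl member one of 20.7 kcal/mol, a gap of 2.2 kcal/mol with the 3-furyl member as the lower. Between the gas phase and the conductor-like model of acetonitrile the two barriers move by +0.9 kcal/mol (the 3-furyl member) and +0.1 kcal/mol (the methoxymethyl member); taken as the methoxymethyl member's barrier less the 3-furyl member's, the gap is +3.0 kcal/mol in the gas phase and +2.2 kcal/mol in the conductor-like model of acetonitrile, a move of 0.8 kcal/mol. Across 192 counted pairs of 189 reactions in this class, the median size of a barrier's move is 1.3 kcal/mol, that of a gap's move 0.3 kcal/mol; 0.7 kcal/mol or less is the move of eight gaps in ten; taken over the 103 pairs whose gap is called in the gas phase: the same order in the conductor-like model of acetonitrile in 79, the other order in none, too close to call in 24; this pair is one of those counted. Turning to a further pair of the class, the gap in the conductor-like model of acetonitrile is usually found within 0.7 kcal/mol of the gap in the gas phase; against a gap's 0.3 kcal/mol, a barrier's own median move is 1.3 kcal/mol: twice as much or more; these numbers leave aside how near the continuum model comes to the truth. Worked on this pair: a move of 0.8 kcal/mol, beyond the allowance of 0.7 kcal/mol; the 3-furyl member has the lower barrier in the gas phase and in the conductor-like model of acetonitrile alike: the order holds.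

How often such an estimate holds was counted on some computed cases of the class; for further cases it may hold less often.

Outside that comparison, on the same geometries, the more reliable ωB97M-V/def2-TZVP gives gas-phase barriers of 27.7 kcal/mol for the 3-furyl member and 30.6 kcal/mol for the methoxymethyl member.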